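`[cH:4]1[cH:6][cH:5][n:3][n:9][cH:1]1.C[C:2](C)=[CH2:7]`

Two methyl groups sit on C2 of the alkene `C[C:2](C)=[CH2:7]`, and its other reacting atom, C7, is a methylene end. In the azine `[cH:4]1[cH:6][cH:5][n:3][n:9][cH:1]1`, C1 and C5 each carry one hydrogen and each stand next to a ring nitrogen, N9 at C1 and N3 at C5. The step as drawn is `[cH:4]1[cH:6][cH:5][n:3][n:9][cH:1]1.C[C:2](C)=[CH2:7]>>C[C:2]1(C)[C@@H:1]2[CH:4]=[CH:6][C@@H:5]([N:3]=[N:9]2)[CH2:7]1`. As drawn, from left to right, this step is a Diels-Alder reaction of an azine with an alkene.

The product `C[C:2]1(C)[C@@H:1]2[CH:4]=[CH:6][C@@H:5]([N:3]=[N:9]2)[CH2:7]1` is a bicyclic molecule with C1 and C5 as its bridgeheads, linked by three bridges of two atoms each: C4 and C6, N3 and N9, and C2 and C7. Two new bonds stand on the product side: C5-C7 forms at the methylene end of the alkene, and C1-C2 forms at its dimethyl-substituted end. None of the connections between atoms is gone; the other drawn changes are changes of bond order. C7-C2 drops to a single bond. N3-N9 rises to a double bond, and so does C4-C6. The ring bonds C5-N3, N9-C1, C6-C5 and C4-C1 each drop to a single bond. In the product, C2 has four carbon neighbours: two methyl groups, C1 and C7. C7 is a ring methylene group between C2 and C5.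

Each reaction energy is taken between the separate, relaxed molecules of the two sides; the energies are electronic, in the gas phase; only the level of the energy changes: the geometries are those of B3LYP-D3(BJ)/def2-SVP. For this step the calculation gives a reaction energy of -6.4 kcal/mol at B3LYP-D3(BJ)/def2-SVP and of -10.9 kcal/mol at ωB97M-V/def2-TZVP, a shift of -4.5 kcal/mol. For this class (586 counted steps), the same change of level shifts the reaction energy by -3.8 kcal/mol in the median, by -5.1 kcal/mol to -2.7 kcal/mol in eight of ten; this step, one of those counted, lies inside that span. For a further step of this class, take 3.8 kcal/mol off its reaction energy at B3LYP-D3(BJ)/def2-SVP to estimate the one at ωB97M-V/def2-TZVP, usually to within 1.3 kcal/mol, as far as that span reaches from the median; that margin is on the change of level alone. On this step: -6.4 kcal/mol less 3.8 kcal/mol gives -10.2 kcal/mol; the calculation at ωB97M-V/def2-TZVP has -10.9 kcal/mol, a gap of 0.7 kcal/mol, inside the margin.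

How often such an estimate holds was counted on some computed cases of the class; for further cases it may hold less often.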